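Good question: which bonds form and which break here? Here is the step: `CN(C)CC[C@H]1CN(C)C(=S)c2c[c:1]([I:3])cnc2O1.[Cu:2]<-1(<-[n]2c(cc(cc2)C(C)(C)C)-c2cc(C(C)(C)C)cc[n]12)[N:4]1C(CCC1)=O>>[Cu:2]<-1([c:1]2cc3C(N(C)C[C@H](CCN(C)C)Oc3nc2)=S)([I:3])(<-[n]2c(-c3[n]1ccc(c3)C(C)(C)C)cc(C(C)(C)C)cc2)[N:4]1CCCC1=O`. As drawn, Cu2-C1 and Cu2-I3 form while C1-I3 breaks. The step is the cleavage of an aryl-halogen bond at a neutral copper complex, an oxidative addition. Now read what sits on the metal: at the start Cu2 holds di-tert-butylbipyridine and a deprotonated pyrrolidinone. The origin of the energies and structures is a neural network potential, OrbMol v2.

Let us go through the drawing together. Both bipyridine nitrogens sit on Cu2, and each pyridine ring of that ligand carries a tert-butyl group. N4 is the ring nitrogen of the lactam, bonded to its carbonyl carbon. On the partner, I3 sits on C1, a pyridine carbon with a hydrogen-bearing carbon on either side. That pyridine is fused to a second ring, which holds an ether oxygen and a thioamide whose nitrogen carries a methyl group. A dimethylaminoethyl chain hangs on the stereocentre beside the ether oxygen. All of this stays intact through the step, and the stereocentre keeps its drawn configuration. In the product drawing, Cu2 carries C1, I3, N4 and both bipyridine nitrogens, while the thioamide sulfur, the pyridine nitrogen of the partner and the amine nitrogen all stay off the metal.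

The drawing leaves some questions open. How do the partners sit in the reactant form? At the start the two molecules lie together as one complex. At the start the aryl halide lies beside the complex and is not bound to Cu2, so the barrier holds its whole approach. Which spin state was taken? All three points were computed with paired spins, as a singlet.

What happens to the breaking bond? C1-I3 passes from 2.08 Å through 2.43 Å at the saddle to 3.04 Å. And how do the new bonds settle? At the saddle point Cu2-C1 is 2.04 Å, in the product form 1.90 Å. Cu2-I3 passes from 2.53 Å at the saddle point to 2.49 Å in the product form. How far does the lactam nitrogen sit from the metal along the way? Cu2-N4 passes from 1.97 Å at the saddle point to 1.90 Å in the product form. What do the angles at copper do? The angle C1-Cu2-I3 is 63° in the transition state and 87° in the product form. The angle N4-Cu2-C1 is 93° in the transition structure and 85° in the product form.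

Now for the energies. OrbMol v2 approximates ωB97M-V/def2-TZVPD; a small network taught at that level on like steps corrected its electronic energies. Zero-point energy is left out of the electronic energies. Counting starts at the first minimum, with gas-phase electronic energy, if nothing else is said. The step has to cross a 22.8 kcal/mol barrier in electronic energy. Just one starting conformer and arrangement of the partners was followed. The step ends 15.6 kcal/mol above its start in electronic energy. The product form faces 7.2 kcal/mol in electronic energy for the reverse step. The correction enters the electronic energy only, and the thermal terms are the potential's own. The step then carries an activation barrier of 22.6 kcal/mol in free energy (298 K, one atmosphere, low modes treated after Grimme), and the free energy of the step at 298 K comes to 14.4 kcal/mol. Keep one last point in mind. This is one step of the cycle, from a complex taken as already formed.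

One nitrogen of the chelating ligand is held only loosely by copper once this step has ended.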